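`CC(=O)[N:6]=[S@@:1](C(C)(C)C)[CH2:3][CH:8]=[CH2:7]`

Notes to self, starting from the groups at the reacting atoms: on the left, S1 carries a tert-butyl group and an allyl chain attached through C3, and N6 carries an acetyl group. The whole step as drawn: `CC(=O)[N:6]=[S@@:1](C(C)(C)C)[CH2:3][CH:8]=[CH2:7]>>CC(=O)[N:6]([CH2:7][CH:8]=[CH2:3])[S:1]C(C)(C)C`. The step drawn here, read from left to right, is a [2,3] rearrangement of an allyl sulfilimine to an N-allyl sulfenamide.

The left molecule is drawn without formal charges, with a double bond between sulfur and nitrogen. Its allyl chain runs C3, C8, C7: C3 is the methylene carbon bound to S1, and C7 is the terminal methylene carbon of the carbon-carbon double bond. The right molecule has the same atoms, with the three-carbon chain on nitrogen and sulfur attached to nitrogen by a single bond. New on the product side is C7-N6, joining the acetyl-bearing nitrogen to the old terminal carbon. Gone is C3-S1. Within the chain, C8-C3 rises to a double bond and C7-C8 drops to a single bond, so the carbon that once held sulfur is now the terminal methylene carbon. N6 has two neighbours on the left and three on the right; S1 has three on the left and two on the right. The left structure carries a stereo mark at sulfur, and the right structure has none there.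

Both reaction energies are taken between the reactant and the product, each at its lowest located minimum, the reactant side's energy being taken off the product side's; in this class one molecule becomes another; energies, geometries and harmonic frequencies alike come from B3LYP-D3(BJ)/def2-SVP, gas phase. This step has an electronic reaction energy of -27.7 kcal/mol; with zero-point energy it stands at -26.5 kcal/mol: a correction of +1.2 kcal/mol. The correction is a change in zero-point energy, the energy that every vibration keeps even at absolute zero: as many molecules leave as entered, and what changes is how stiff the vibrations are. Over all 17,607 computed steps in which one molecule becomes another, whatever their class, none larger than 26 non-hydrogen atoms, the corrections have their median at 0.0 kcal/mol; -0.9 kcal/mol to +1.9 kcal/mol holds four in five; where no class is known, the rule by the count of molecules adds nothing to the electronic reaction energy; keep a margin of 1.9 kcal/mol. Narrowed to this class (70 counted steps) the median correction is +1.1 kcal/mol and four in five fall between +0.6 kcal/mol and +1.3 kcal/mol; the step told here stands inside that range. With the class known, add 1.1 kcal/mol to a further step's electronic reaction energy to get the one with zero-point energy, with a margin of 0.5 kcal/mol (how far that range reaches from its median: at least four in five of the counted steps stay within that margin); the margins told here describe the correction's spread, not the reaction energy's accuracy. This step by the count of molecules: -27.7 kcal/mol unchanged, against -26.5 kcal/mol from the calculation, a gap of 1.2 kcal/mol, inside the count's margin of 1.9 kcal/mol. The class's rule yields -27.7 kcal/mol plus 1.1 kcal/mol, that is -26.6 kcal/mol, and leaves 0.1 kcal/mol to the computed -26.5 kcal/mol: inside the class's margin of 0.5 kcal/mol; of the two the class's rule lands nearer. Oxidised sulfur needs a larger basis than def2-SVP. B3LYP-D3(BJ)/def2-SVP puts this step's electronic reaction energy too low: on the same geometries ωB97M-V/def2-TZVP gives -21.7 kcal/mol.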